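In the azimine `C/[N:8]=[N+:4](\C)[N-:9]C(=O)C(F)(F)F`, N8 and the central N4 each carry a methyl group, and N9 carries the trifluoroacetyl group. In the alkyne `CO[C:2]#[C:5]C`, C2 carries a methoxy group and C5 carries a methyl group. The formal positive charge stands on N4 and the formal negative charge on N9. The reaction as drawn is `C/[N:8]=[N+:4](\C)[N-:9]C(=O)C(F)(F)F.CO[C:2]#[C:5]C>>CO[C:2]1=[C:5](C)[N:8](C)[N:4](C)[N:9]1C(=O)C(F)(F)F`. As drawn, from left to right, this step is a 1,3-dipolar cycloaddition of an azimine to an alkyne.

Two bonds form, N8-C5 and N9-C2, and a ring of five atoms closes. N8-N4 drops to a single bond. C5-C2, a triple bond in the alkyne, is drawn as a double bond in the product, and the product carries no formal charges. How high is the saddle point between these two ends? From which zero is that height counted, and how far does the number move when the zero or the level of theory is changed?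

Barriers are counted from the separated molecules; unless something else is named they are given in electronic energy, in the gas phase, at ωB97M-V/def2-TZVP//B3LYP-D3(BJ)/def2-SVP. For this step the calculation finds a barrier in electronic energy above the separated molecules at ωB97M-V/def2-TZVP//B3LYP-D3(BJ)/def2-SVP in the gas phase that comes to 12.6 kcal/mol.

The separated molecules are one starting point. The minimum at the reactant end of the path is another, the complex of the two partners. From that minimum the same saddle point presents a barrier in electronic energy above the complex of the two partners at ωB97M-V/def2-TZVP//B3LYP-D3(BJ)/def2-SVP in the gas phase that comes to 20.5 kcal/mol. The distance between the two zeros can also be stated at the level of the geometry itself. Counted from the complex of the two partners the barrier in electronic energy at B3LYP-D3(BJ)/def2-SVP in the gas phase is 10.9 kcal/mol higher than counted from the separated molecules. One caution: in a basis of this size each partner borrows the other's basis functions once the two are close, which lowers the complex and the transition state by a few kcal/mol against the separated molecules (basis-set superposition).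

The next question concerns the level of theory. What becomes of the barrier when the structures stay as they are and the electronic energy alone is taken anew? With the saddle point and the minima on both sides kept as optimised at B3LYP-D3(BJ)/def2-SVP, the barrier in electronic energy above the separated molecules in the gas phase comes to 4.9 kcal/mol at B3LYP-D3(BJ)/def2-SVP, 4.2 kcal/mol at B3LYP-D3(BJ)/6-31G(d), 11.3 kcal/mol at B3LYP-D3(BJ)/def2-TZVP and 12.6 kcal/mol at ωB97M-V/def2-TZVP. Two of these levels can each be set beside the level of the geometry. Set against B3LYP-D3(BJ)/def2-SVP, B3LYP-D3(BJ)/6-31G(d)//B3LYP-D3(BJ)/def2-SVP moves the barrier, counted from the separated molecules, by 0.6 kcal/mol, which counts as about the same, both in electronic energy in the gas phase. Set against B3LYP-D3(BJ)/def2-SVP, B3LYP-D3(BJ)/def2-TZVP//B3LYP-D3(BJ)/def2-SVP raises the barrier, counted from the separated molecules, by 6.5 kcal/mol, both in electronic energy in the gas phase.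

Where does the step lead? It ends in `COC1=C(C)N(C)N(C)N1C(=O)C(F)(F)F`, with the new ring closed. The step has a reaction energy of -52.0 kcal/mol in electronic energy between the minima at the two ends of the path at B3LYP-D3(BJ)/def2-SVP in the gas phase. It also has a reaction energy of -52.8 kcal/mol in electronic energy between the minima at the two ends of the path at ωB97M-V/def2-TZVP//B3LYP-D3(BJ)/def2-SVP in the gas phase.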